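Start with what the drawing shows. The diene `C[C:1]1=[CH:2]C[CH:6]=[CH:7]1` is a five-membered carbon ring with two double bonds, C1-C2 and C6-C7, joined through the single bond C1-C7. C1 carries a methyl group; C2, C6 and C7 each carry a hydrogen, and a methylene group links C2 to C6 on the other side of the ring. The partner is acetaldehyde, `C[CH:4]=[O:8]`, whose carbonyl carbon C4 bears a methyl group and a hydrogen and is double-bonded to O8.

In the product `C[C:1]1=[CH:7][C@@H:6]2C[C@H:2]1[C@H:4](C)[O:8]2` two new bonds appear. C2-C4 forms, which ties the carbonyl carbon to the diene end next to the methyl-bearing C1. C6-O8 forms, which puts the oxygen on the unsubstituted end. Inside the old diene, C2-C1 drops to a single bond, C7-C6 drops to a single bond, and C1-C7 rises to a double bond. C4-O8 drops to a single bond and becomes part of an ether bridge. At the saddle point the reacting atoms form a ring of six atoms, and the approach located is the endo one. The whole change reads `C[C:1]1=[CH:2]C[CH:6]=[CH:7]1.C[CH:4]=[O:8]>>C[C:1]1=[CH:7][C@@H:6]2C[C@H:2]1[C@H:4](C)[O:8]2`.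

How high is the climb to that saddle point, and what does the product give back? To fix the convention, energies are given in electronic energy at B3LYP-D3(BJ)/def2-SVP in the gas phase, unless something else is named, and a barrier is counted from the separated molecules. With the geometries optimised there, the step shows a barrier of 16.9 kcal/mol in electronic energy above the separated molecules at B3LYP-D3(BJ)/def2-SVP in the gas phase. The return on the product side is a reaction energy of -9.9 kcal/mol in electronic energy between the separate, relaxed molecules of the two sides at B3LYP-D3(BJ)/def2-SVP in the gas phase.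

A number quoted for a barrier always belongs to some level. What do the other levels say for these same structures? I take them by name. The plain relative of the starting level comes next, and going from B3LYP-D3(BJ)/def2-SVP to B3LYP/6-31G(d)//B3LYP-D3(BJ)/def2-SVP, in electronic energy in the gas phase, raises the barrier, counted from the separated molecules, by 6.2 kcal/mol. Its product side comes out as a reaction energy of -4.1 kcal/mol in electronic energy between the separate, relaxed molecules of the two sides at B3LYP/6-31G(d)//B3LYP-D3(BJ)/def2-SVP in the gas phase. For the next one, going from B3LYP-D3(BJ)/def2-SVP to M06-2X/6-311+G(d,p)//B3LYP-D3(BJ)/def2-SVP, in electronic energy in the gas phase, raises the barrier, counted from the separated molecules, by 2.8 kcal/mol. Then, going from B3LYP-D3(BJ)/def2-SVP to PBE0-D3(BJ)/def2-TZVP//B3LYP-D3(BJ)/def2-SVP, in electronic energy in the gas phase, moves the barrier, counted from the separated molecules, by 0.4 kcal/mol, which counts as about the same. Two range-separated levels remain. For one of them, going from B3LYP-D3(BJ)/def2-SVP to ωB97M-V/def2-TZVP//B3LYP-D3(BJ)/def2-SVP, in electronic energy in the gas phase, raises the barrier, counted from the separated molecules, by 3.5 kcal/mol. For the other, going from B3LYP-D3(BJ)/def2-SVP to ωB97X-D/def2-TZVP//B3LYP-D3(BJ)/def2-SVP, in electronic energy in the gas phase, raises the barrier, counted from the separated molecules, by 5.5 kcal/mol.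

What are the barriers themselves, set side by side? In full, with the saddle point and the minima on both sides kept as optimised at B3LYP-D3(BJ)/def2-SVP, the barrier in electronic energy above the separated molecules in the gas phase comes to 16.9 kcal/mol at B3LYP-D3(BJ)/def2-SVP, 23.1 kcal/mol at B3LYP/6-31G(d), 19.7 kcal/mol at M06-2X/6-311+G(d,p), 16.5 kcal/mol at PBE0-D3(BJ)/def2-TZVP, 20.4 kcal/mol at ωB97M-V/def2-TZVP and 22.4 kcal/mol at ωB97X-D/def2-TZVP.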